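`CC1(C[Si](C)(C)C)C[C:8](=[O+:2][O-:9])C1`

The bonds to follow in this case are C8-O9 and C8-O2, in the reaction as drawn: `CC1(C[Si](C)(C)C)C[C:8](=[O+:2][O-:9])C1>>C[Si](C)(C)C[C@]1(C)C[C@@:8]2(C1)[O:2][O:9]2`.

As drawn, from left to right, this step is a closure of a carbonyl oxide to a dioxirane.

The reactant is a cyclobutane with a methyl group and a trimethylsilylmethyl group on one ring carbon. Two ring methylene groups link that carbon to C8, the ring carbon that carries the carbonyl oxide unit. Within this unit, C8 is joined to O2 by a double bond, and O2 is joined to the terminal oxygen O9 by a single bond. The drawing places a formal positive charge on O2 and a formal negative charge on O9, and O9 has no partner other than O2. C8 bears no hydrogen and is three-connected on the reactant side.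

On the product side, C8-O9 is a new bond. C8-O2 drops to a single bond, and this is the one change at that pair of atoms: no link between two atoms is lost outright. C8 is four-connected in the product, and neither O2 nor O9 carries a formal charge. The product is a spiro compound, in which a three-membered ring of one carbon and two oxygens shares its carbon with the cyclobutane. Both sides hold the same atoms, and the product is an isomer of the reactant.

The level is B3LYP-D3(BJ)/def2-SVP in the gas phase, for geometries and harmonic frequencies too; for both reaction energies the reactant side's energy is taken off the product side's: a difference between the reactant and the product, each at its lowest located minimum; throughout this class one molecule becomes another; each species counts as an ideal gas at 1 atm, 298.15 K; what is called the entropy term is minus the temperature times the change of entropy: plus where entropy is lost, minus where it is gained. This step's reaction energy is -21.3 kcal/mol in electronic energy and -19.7 kcal/mol in free energy: a correction of +1.6 kcal/mol. The number of molecules stays the same, so translation and nearly all rotation carry over: the entropy term alone comes to +1.1 kcal/mol; zero-point energy and thermal enthalpy make up the other +0.5 kcal/mol of the correction. Over all 17,607 computed steps in which one molecule becomes another, whatever their class, none larger than 26 non-hydrogen atoms, the median correction is +0.1 kcal/mol, four in five from -1.6 kcal/mol to +3.1 kcal/mol; a step of an unknown class can go by the rule by the count of molecules: its electronic reaction energy alone, with a margin of 3.0 kcal/mol. Among 32 counted steps of this class the median correction is +1.1 kcal/mol; +0.3 kcal/mol to +1.6 kcal/mol holds four in five; this step's own correction lies at the upper end of that range. The class's own rule puts the reaction energy in free energy of a further step of the class at its electronic reaction energy plus 1.1 kcal/mol, margin 0.8 kcal/mol, that range's farthest reach from its median, which covers at least four in five of the counted steps; it is the correction's spread that the margin measures: how accurate the reaction energy is at this level is another matter; 0.8 kcal/mol on a median correction of 1.1 kcal/mol: more than half: what the class adds for a further step is the direction of the correction more than a number. Here the rule by the count of molecules leaves -21.3 kcal/mol as it stands, and the calculation gives -19.7 kcal/mol: a gap of 1.6 kcal/mol, inside that rule's margin of 3.0 kcal/mol. With the class known, -21.3 kcal/mol plus 1.1 kcal/mol comes to -20.2 kcal/mol, which leaves 0.5 kcal/mol to the computed -19.7 kcal/mol, inside the class's margin of 0.8 kcal/mol; the nearer estimate is the class's.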